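`CC(=O)N1[CH2:6][CH:2]=[C:5](CC(C)C)[CH2:8]1`

Notes to self on this one, starting from the drawing. The ring nitrogen carries an acetyl group, and its two ring neighbours are C6 and C8, each a methylene carbon. H6 sits on C6 and H8 sits on C8. Next to C8 stands C5, which bears the isobutyl group; next to C6 stands C2, which bears one hydrogen. C2 and C5 share the ring double bond. Five ring atoms in all: the nitrogen, C6, C2, C5 and C8. The two carbons that hold the reacting hydrogens sit alike towards the nitrogen, and their other neighbours differ: C8 has the alkene carbon with the isobutyl group, C6 the alkene carbon with the hydrogen.

The step as drawn: `CC(=O)N1[CH2:6][CH:2]=[C:5](CC(C)C)[CH2:8]1>>CC(=O)n1[cH:6][cH:2][c:5](CC(C)C)[cH:8]1.[H][H]`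

The step drawn here, read from left to right, is a loss of dihydrogen from a five-membered ring (a 1,4-elimination across the ring).

Reading both sides, H6-H8 is a new bond, and H6-C6 and C8-H8 are lost. The two hydrogens leave as one molecule. The acetyl group stays on the nitrogen and the isobutyl group stays on C5. In the drawn product C6, C2 and C8 each hold one hydrogen. What the drawing leaves open is the path, and that comes from the calculation.

The level is B3LYP-D3(BJ)/def2-SVP in the gas phase, the energies are given in electronic energy and a barrier is counted from the minimum at the reactant end of the path, unless something else is named. The bond orders are of Wiberg's kind, in the IAO basis.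

Look at H6 and H8 and the carbons that hold them, C6 and C8. 7% into the stretch of the path in which the bonds change, the electronic energy at B3LYP-D3(BJ)/def2-SVP in the gas phase stands at 34.8 kcal/mol above the minimum at the reactant end of the path; H6-H8 is 1.57 Å long (bond order 0.06), H6-C6 is 1.22 Å long (0.84), C8-H8 is 1.23 Å long (0.84).

Where does the transition state lie? The transition state is reached at 37% of the stretch of the path in which the bonds change. The climb to that point comes out as a 58.2 kcal/mol barrier at B3LYP-D3(BJ)/def2-SVP in the gas phase, in electronic energy, above the minimum at the reactant end of the path, set beside a 61.1 kcal/mol barrier at ωB97M-V/def2-TZVP//B3LYP-D3(BJ)/def2-SVP in the gas phase, in electronic energy, above the minimum at the reactant end of the path.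

Of C8-H8 and H6-C6, which has come further at the transition state? At the transition state, C8-H8 and H6-C6 are about equally far along. And how far have all three bonds gone there? At the transition state the three forming and breaking bonds stand, on average, at 47% of their change in bond order; under 40% counts as early and over 60% as late, so it is central; the per cent of the stretch measures something else, the place on the way.

Do these bonds change together or one after the other? Along the path C8-H8 and H6-C6 change together, and along the path C8-H8 and H6-H8 change together. At which place does each bond stand midway through its change? H6-H8 reaches half of its change at 41% of the stretch of the path in which the bonds change; H6-C6 reaches half of its change at 37% of that stretch; C8-H8 reaches half of its change at 37% of that stretch. The path runs in one stage.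

Then H6-H8, H6-C6 and C8-H8 once more, with C6 and C8 in view. 99% into the stretch of the path in which the bonds change, the electronic energy at B3LYP-D3(BJ)/def2-SVP in the gas phase stands at 29.0 kcal/mol above the minimum at the reactant end of the path; H6-H8 is 0.77 Å long (bond order 0.93), H6-C6 is 2.13 Å long (0.04), C8-H8 is 2.13 Å long (0.05).

From the point at 99% of that stretch the energy has 13.3 kcal/mol yet to fall to the minimum at the product end of the path. The step as a whole comes with a reaction energy of 15.7 kcal/mol at B3LYP-D3(BJ)/def2-SVP in the gas phase, in electronic energy, between the minima at the two ends of the path.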